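`C1[C@H]2N[C@H]2[C@H:5]1[OH:6]`

H6-H5 forms, C5-H5 breaks, O6-H6 breaks and O6-C5 rises to a double bond: these are the changes that lead from `[OH:6][C@H:5]1C[C@H]2N[C@@H]12` to `[O:6]=[C:5]1C[C@H]2N[C@@H]12` and `[H][H]`. C5 carries O6 and H5, and O6 carries H6. C5 belongs to a four-membered carbon ring, which shares one bond with a three-membered ring holding the nitrogen. Both rings are still drawn in the ketone.

Where do the reacting atoms meet? At the saddle point, H6, H5, C5 and O6 form a ring of four atoms. That saddle point and the minima on both sides were optimised at B3LYP-D3(BJ)/def2-SVP, and every other level in this account is a single point on those geometries.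

How high is the saddle point, then, at the level of its own geometry? Barriers are counted from the minimum at the reactant end of the path; unless something else is named they are given in electronic energy, in the gas phase, at B3LYP-D3(BJ)/def2-SVP. The calculation arrives at a barrier of 86.7 kcal/mol in electronic energy above the minimum at the reactant end of the path at B3LYP-D3(BJ)/def2-SVP in the gas phase. Between the two ends of the path it finds a reaction energy in electronic energy between the minima at the two ends of the path at B3LYP-D3(BJ)/def2-SVP in the gas phase that comes to 15.7 kcal/mol.

What part of that barrier belongs to the dispersion term? At B3LYP-D3(BJ)/def2-SVP, in electronic energy, the D3(BJ) dispersion term moves the barrier, counted from the minimum at the reactant end of the path, by 0.6 kcal/mol, which counts as about the same. The single point with the term left out comes to a barrier of 87.3 kcal/mol in electronic energy above the minimum at the reactant end of the path at B3LYP/def2-SVP//B3LYP-D3(BJ)/def2-SVP in the gas phase. For the two ends of the path, this single point has a reaction energy in electronic energy between the minima at the two ends of the path at B3LYP/def2-SVP//B3LYP-D3(BJ)/def2-SVP in the gas phase that comes to 15.0 kcal/mol.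

What does M06-2X/def2-TZVP make of these structures? Its single points give a barrier of 91.2 kcal/mol in electronic energy above the minimum at the reactant end of the path at M06-2X/def2-TZVP//B3LYP-D3(BJ)/def2-SVP in the gas phase. The ends of the path stand apart by a reaction energy in electronic energy between the minima at the two ends of the path at M06-2X/def2-TZVP//B3LYP-D3(BJ)/def2-SVP in the gas phase that comes to 19.4 kcal/mol. How large is the shift in the barrier? In electronic energy in the gas phase, the change from B3LYP-D3(BJ)/def2-SVP to M06-2X/def2-TZVP//B3LYP-D3(BJ)/def2-SVP raises the barrier, counted from the minimum at the reactant end of the path, by 4.5 kcal/mol.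

And what of ωB97M-V/def2-TZVP, the remaining level? The saddle point now stands at a barrier of 89.1 kcal/mol in electronic energy above the minimum at the reactant end of the path at ωB97M-V/def2-TZVP//B3LYP-D3(BJ)/def2-SVP in the gas phase. For the two ends, these single points yield a reaction energy in electronic energy between the minima at the two ends of the path at ωB97M-V/def2-TZVP//B3LYP-D3(BJ)/def2-SVP in the gas phase that comes to 18.3 kcal/mol. Measured against the geometry's own level, the last shift reads as follows in the same terms: in electronic energy in the gas phase, the change from B3LYP-D3(BJ)/def2-SVP to ωB97M-V/def2-TZVP//B3LYP-D3(BJ)/def2-SVP raises the barrier, counted from the minimum at the reactant end of the path, by 2.5 kcal/mol.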